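In `O=[C:3]=[CH2:4].C[C:5](F)=[C:7]=O>>C[C@@:5]1(F)[C:3](=O)[CH2:4][C:7]1=O`, the bonds that have to be made are C4-C7 and C3-C5, and no bond breaks outright; C4-C3 and C5-C7 each drop to a single bond. The step drawn here, read from left to right, is a [2+2] cycloaddition of two ketenes to a cyclobutane-1,3-dione. The molecule `O=[C:3]=[CH2:4]` is the parent ketene: C3 is its central carbon, double-bonded both to an oxygen atom and to C4, and C4 is a methylene end carrying two hydrogen atoms. The molecule `C[C:5](F)=[C:7]=O` is a disubstituted ketene: C7 is its central carbon, double-bonded both to an oxygen atom and to C5, and C5 is the end that carries a methyl group and a fluorine atom. Each partner brings one carbon-carbon double bond to the reaction, C4-C3 from the parent ketene and C5-C7 from the substituted one. The pairing as drawn is crosswise: the methylene end C4 bonds to the central carbon C7, and the central carbon C3 bonds to the substituted end C5. Each new bond therefore links a central carbon of one ketene to the end carbon of the other. All four reacting atoms are carbon, and both carbon-oxygen double bonds stand in the drawn product as they stand in the ketenes. No atom is lost and no hydrogen changes its place. The product `C[C:5]1(F)[C:3](=O)[CH2:4][C:7]1=O` holds a new four-membered carbon ring, closed by C4-C7 and C3-C5, in which C3 and C7 are ketone carbons, C4 is a methylene group between them, and C5 bears the methyl group and the fluorine atom. Counted from the separated molecules; in this class two molecules meet at the saddle point; all at B3LYP-D3(BJ)/def2-SVP in the gas phase, the geometries and harmonic frequencies too. Added here is the change in zero-point energy, the energy that a molecule's vibrations keep even at absolute zero. This reaction's barrier: 4.4 kcal/mol in electronic energy, 6.4 kcal/mol with zero-point energy; the correction is +2.0 kcal/mol. Four in five of 99 counted reactions of the class show a correction from +0.7 kcal/mol to +1.7 kcal/mol, median +1.2 kcal/mol. For a further reaction of the class: its electronic barrier plus 1.2 kcal/mol, margin 0.5 kcal/mol: enough in at least four of five counted reactions. Here: 5.6 kcal/mol by the sum, 6.4 kcal/mol by the calculation: 0.8 kcal/mol apart, outside the margin.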